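What is the barrier of this step, when one saddle point can be quoted as several different numbers?

Let us read the drawing first: `C[Si](C)(C)c1cccc[c:8]1-[c:5]1[n:4][o:2][c:9](=O)[o:6]1>>C[Si](C)(C)c1cccc[c:8]1[N:4]=[C:5]=[O:6].O=[C:9]=[O:2]`. The reactant has a five-membered ring. In that ring, C5 carries the aryl group through C8, and N4 is bonded to O2. C9 is a carbonyl carbon between O2 and O6. A trimethylsilyl group stands on the aryl carbon next to C8. As drawn, C8-N4 forms, and C8-C5, N4-O2 and C9-O6 break.

As drawn, from left to right, this step is a loss of carbon dioxide from a dioxazolone to an isocyanate (the Lossen type).

The forecaster reasoned that N4-O2 would be the weak bond and the trigger. It thought that C8 would slide from C5 onto N4 in one concerted motion. The forecaster expected the incipient C8-N4 bond to ease the transition state. It reasoned that the trimethylsilyl group should lower the barrier slightly. It thought that the ring electrons of the migrating aryl group should help further. The forecaster reasoned that a weak nitrogen-oxygen bond would give way to carbon dioxide and an isocyanate with two strong double bonds, and that the step should run downhill.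

To compare numbers we need a convention: energies are given in electronic energy at ωB97M-V/def2-TZVP//B3LYP-D3(BJ)/def2-SVP in the gas phase, unless something else is named, and a barrier is counted from the reactant at its lowest located minimum. The calculation finds a barrier in electronic energy above the reactant at its lowest located minimum at ωB97M-V/def2-TZVP//B3LYP-D3(BJ)/def2-SVP in the gas phase that comes to 41.4 kcal/mol. The blind forecast of 33.0 kcal/mol for the barrier in electronic energy above the reactant at its lowest located minimum at ωB97M-V/def2-TZVP//B3LYP-D3(BJ)/def2-SVP in the gas phase came out 8.4 kcal/mol too low.

Now take that one saddle point through the kinds of energy. Zero-point energy comes next, and with it the step has a barrier in electronic energy with zero-point energy above the reactant at its lowest located minimum at ωB97M-V/def2-TZVP//B3LYP-D3(BJ)/def2-SVP in the gas phase that comes to 38.2 kcal/mol. The next term is the heat taken up at constant pressure on the way to the saddle point. Its value here is a barrier in enthalpy above the reactant at its lowest located minimum at ωB97M-V/def2-TZVP//B3LYP-D3(BJ)/def2-SVP in the gas phase that comes to 38.9 kcal/mol. The harmonic treatment of the vibrations then yields a barrier in free energy (harmonic, 1 atm) above the reactant at its lowest located minimum at ωB97M-V/def2-TZVP//B3LYP-D3(BJ)/def2-SVP in the gas phase that comes to 37.6 kcal/mol. Going from electronic energy to free energy (harmonic, 1 atm) at B3LYP-D3(BJ)/def2-SVP in the gas phase lowers the barrier, counted from the reactant at its lowest located minimum, by 3.8 kcal/mol. A separate treatment of the soft vibrations yields a barrier in free energy (low modes after Grimme, 1 atm) above the reactant at its lowest located minimum at ωB97M-V/def2-TZVP//B3LYP-D3(BJ)/def2-SVP in the gas phase that comes to 37.8 kcal/mol. The standard state is the remaining choice, and the harmonic count has a barrier in free energy (harmonic, 1 M) above the reactant at its lowest located minimum at ωB97M-V/def2-TZVP//B3LYP-D3(BJ)/def2-SVP in the gas phase that comes to 37.6 kcal/mol. The count with treated low modes has a barrier in free energy (low modes after Grimme, 1 M) above the reactant at its lowest located minimum at ωB97M-V/def2-TZVP//B3LYP-D3(BJ)/def2-SVP in the gas phase that comes to 37.8 kcal/mol.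

Now for the starting point of the count. This step has one reactant, and the path begins at a minimum of its own, which gives a barrier in electronic energy above the minimum at the reactant end of the path at ωB97M-V/def2-TZVP//B3LYP-D3(BJ)/def2-SVP in the gas phase that comes to 41.4 kcal/mol.

Finally, where does the step lead? The path ends with a -43.6 kcal/mol reaction energy in electronic energy between the minima at the two ends of the path at ωB97M-V/def2-TZVP//B3LYP-D3(BJ)/def2-SVP in the gas phase. The geometry method has a -48.5 kcal/mol reaction energy in electronic energy between the minima at the two ends of the path at B3LYP-D3(BJ)/def2-SVP in the gas phase. The step shows a -41.1 kcal/mol reaction energy in electronic energy between the separate, relaxed molecules of the two sides at ωB97M-V/def2-TZVP//B3LYP-D3(BJ)/def2-SVP in the gas phase. The blind forecast of -55.0 kcal/mol for the reaction energy in electronic energy between the separate, relaxed molecules of the two sides at ωB97M-V/def2-TZVP//B3LYP-D3(BJ)/def2-SVP in the gas phase came out 13.9 kcal/mol too low.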